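What sits on the reacting atoms? The azide `FC(F)(F)c1ccc([N:5]=[N+:8]=[N-:1])cc1` has two ends. N5 carries the benzene ring, which bears a trifluoromethyl group opposite to the nitrogen. N1 is the terminal nitrogen and carries the formal negative charge, and N8 between them carries the positive one. In the alkene `N#C[CH:2]=[CH2:3]`, C2 bears the cyano group and C3 is a methylene end.

Which ways can the two molecules join? In each path both ends of the azide bond to the two alkene carbons, and a ring of five atoms closes. On the path named substituted carbon at terminal nitrogen, N5-C3 forms and N1-C2 forms, giving `N#C[C@@H:2]1[CH2:3][N:5](c2ccc(C(F)(F)F)cc2)[N:8]=[N:1]1`. On the path named substituted carbon at substituted nitrogen, N5-C2 forms and N1-C3 forms, giving `N#C[C@H:2]1[CH2:3][N:1]=[N:8][N:5]1c1ccc(C(F)(F)F)cc1`. In both products the bond between the two alkene carbons is drawn single, and the double bond that remains among the nitrogens lies between N1 and N8. The reacting atoms form a ring of five atoms at either transition state.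

What would one expect from the structures alone? The forecaster reasoned that the cyano group would make the accepting orbital of the alkene the one that matters. It reasoned that this orbital should be largest on C3, since charge arriving there could spread onto the cyano group. The forecaster mistook N1 for the nucleophilic end of the azide, because the lone pair on N5 was thought to be shared with the ring; that end is in fact the substituted nitrogen, N5. The trifluoromethyl group was expected to sharpen the supposed polarisation. The forecaster judged that the closeness of the cyano group to the ring-bearing nitrogen would be a mild drawback next to the assumed electronic match. The forecaster expected that the pairing of N1 with C3 and of N5 with C2 would have the lower barrier by a clear margin.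

How high are the two barriers? For every energy below, the level is ωB97M-V/def2-TZVP//B3LYP-D3(BJ)/def2-SVP in the gas phase and the energies are given in electronic energy, unless something else is named; a barrier is counted from the separated molecules. On the height of the two: the blind forecast that the substituted carbon at substituted nitrogen path would have the lower barrier does not hold: the barrier in electronic energy above the separated molecules at ωB97M-V/def2-TZVP//B3LYP-D3(BJ)/def2-SVP in the gas phase on the substituted carbon at substituted nitrogen path, 19.4 kcal/mol, and that on the substituted carbon at terminal nitrogen path, 18.7 kcal/mol, are about the same.

How wide is the gap? According to the calculation, the barrier in electronic energy above the separated molecules at ωB97M-V/def2-TZVP//B3LYP-D3(BJ)/def2-SVP in the gas phase of the substituted carbon at terminal nitrogen path and that of the substituted carbon at substituted nitrogen path lie 0.7 kcal/mol apart, which counts as about the same.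

Does the geometry's own level show another gap? There, the barrier in electronic energy above the separated molecules at B3LYP-D3(BJ)/def2-SVP in the gas phase on the substituted carbon at substituted nitrogen path, 13.3 kcal/mol, and that on the substituted carbon at terminal nitrogen path, 13.2 kcal/mol, are about the same.

What about the energy of the two products? In the calculation, the reaction energy in electronic energy between the separate, relaxed molecules of the two sides at ωB97M-V/def2-TZVP//B3LYP-D3(BJ)/def2-SVP in the gas phase on the substituted carbon at substituted nitrogen path, -25.5 kcal/mol, and that on the substituted carbon at terminal nitrogen path, -25.5 kcal/mol, are about the same.

Where along the way do the saddle points lie? For what follows, the bond orders are of Wiberg's kind, in the IAO basis and the charges are IAO charges, at B3LYP-D3(BJ)/def2-SVP. As for the position, the transition state is early in both paths. Beyond that, the two paths are about the same in the mean share of their change in bond order that the two forming bonds have made, the charge on N5 and the charge on N1, all at the transition state.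

In what do the two transition states differ? One measure is how evenly the changing bonds move: the synchronicity at the transition state of the substituted carbon at terminal nitrogen path, 0.91, is larger than that at the transition state of the substituted carbon at substituted nitrogen path, 0.82. The other is the charge on the two alkene carbons. One saddle point shows -0.20 e on C3 at the transition state of the substituted carbon at terminal nitrogen path and -0.20 e on C2. The other saddle point shows -0.15 e on C2 at the transition state of the substituted carbon at substituted nitrogen path and -0.25 e on C3.

What is the verdict on the fork? By the computed barriers, the substituted carbon at terminal nitrogen path and the substituted carbon at substituted nitrogen path lie too close to name a winner.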